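What was open to the forecaster? It had the structures and the list of bonds that change; every length and every energy of the calculation stayed hidden from it. The step as drawn is `O=C([C@@H]1C[N@@+:3]([CH2:9][CH:8]=[CH2:7])([O-:1])C[C@H]1c1ccccc1)N1CCC(c2ccccc2)CC1>>C1[C@@H](c2ccccc2)[C@H](C(=O)N2CCC(c3ccccc3)CC2)C[N:3]1[O:1][CH2:7][CH:8]=[CH2:9]`.

Read left to right, the step is a [2,3]-sigmatropic shift of an N-allyl amine oxide.

In the reactant N3 bears a formal positive charge and O1 a formal negative one, and the allyl group sits on N3 through C9. In the product C7-O1 forms, C9-N3 breaks, C8-C9 rises to a double bond and C7-C8 falls to a single bond. The amide and the two phenyl groups stand on neither of these bonds.

What has to be known? Three things: how long each of the two bonds is at the transition state, and how high that saddle point lies. The forecaster pictured a cyclic transition state that would force both partial bonds to be long. It reasoned that loss of the amine drives the process, so C9-N3 should be much stretched. It expected C7-O1 to remain long, since the compact charged oxygen would engage the alkene terminus while the allyl unit would be only partly developed. The oxide oxygen should be more reactive in the gas phase, and that should keep the barrier down. Against this the forecaster thought that the ordered cycle would demand real bond stretching. It also reasoned that the charge separation would be only partly released at the transition state.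

Now the bond that breaks: how long is it? Here the calculation places C9-N3 at 1.50 Å at the path's reactant end and C9-N3 at 1.94 Å at the transition state. The guess of 1.95 Å for C9-N3 turned out 0.01 Å too long.

And the bond that forms? The computed structures have C7-O1 measuring 1.42 Å at the product end and C7-O1 at 1.86 Å at the saddle point. The guess of 2.10 Å for C7-O1 turned out 0.24 Å too long.

Lengths alone leave open how much bonding these distances carry, so a further measure is needed. GFN2-xTB yielded the Wiberg bond orders. The bonds to oxygen and nitrogen show a bond order of 0.50 for C7-O1 at the saddle and a bond order of 0.38 for C9-N3. Within the allyl carbons the saddle point has a bond order of 1.48 for C8-C9 and a bond order of 1.37 for C7-C8.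

That leaves the energies, and their terms need stating. Barriers start from the reactant-side minimum, as gas-phase electronic energy. Behind the energies and structures stands OrbMol v2 (a neural network potential). What separates the two minima? This step carries a -8.9 kcal/mol reaction energy between the two end minima. And how high is the saddle point? The climb comes out as a barrier of 25.6 kcal/mol; the blind guess of 18.0 kcal/mol for the barrier was 7.6 kcal/mol too low. One initial conformer lies behind the barrier. The potential approximates ωB97M-V in def2-TZVPD. The energy of the saddle point was lowered by three tenths of a kcal/mol, a shift fitted to DFT on related steps.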